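`C/[N:1]=[N+:3](\C)[N-:9]C(=O)C(F)(F)F.COC[CH:6]=[CH2:2]>>COC[C@H:6]1[N:9](C(=O)C(F)(F)F)[N:3](C)[N:1](C)[CH2:2]1`

`CC(=O)[N-:9]/[N+:3](C)=[N:1]/C.COC[CH:6]=[CH2:2]>>COC[C@H:6]1[N:9](C(C)=O)[N:3](C)[N:1](C)[CH2:2]1`

Read from left to right, both reactions drawn here are of one class: each is a 1,3-dipolar cycloaddition of an azimine to an alkene.

In both reactions the alkene is the same molecule, a terminal alkene whose internal carbon C6 carries a methoxymethyl group and whose other end, C2, is a methylene carbon. The azimine has one skeleton in both members: a chain of three nitrogens, N1, N3 and N9, with a methyl group on N1 and another on N3. As drawn, N1 and N3 are joined by a double bond and N3 and N9 by a single bond; N3 carries the formal positive charge and N9 the formal negative charge. Two bonds form in each reaction: N1-C2 and N9-C6. N1-N3 drops to a single bond, C2-C6 drops to a single bond, and no bond is drawn as broken. The one group that differs is the acyl group on N9, an end of the nitrogen chain and an atom of the new bond N9-C6. In the trifluoroacetyl member the carbonyl carbon of this group bears a trifluoromethyl group; in the acetyl member it bears a methyl group. Each product is a saturated ring of five atoms, C6, N9, N3, N1 and C2, with three adjacent nitrogens and no formal charges. The methoxymethyl group stands on C6, the methyl groups on N1 and N3, and the trifluoroacetyl or acetyl group on N9.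

The kind of energy and the medium stay the same throughout: electronic energy, in the gas phase; two barriers that lie 1.0 kcal/mol or less apart count as too close to call; no structure is optimised anew for either level: the geometries are those of B3LYP-D3(BJ)/def2-SVP; a barrier means, for both members, the height above the separated molecules.

At B3LYP-D3(BJ)/def2-SVP, the trifluoroacetyl member has a barrier of 2.7 kcal/mol and the acetyl member one of 3.6 kcal/mol: the two lie 0.9 kcal/mol apart, too close to call.

At ωB97M-V/def2-TZVP the barrier is 10.4 kcal/mol for the trifluoroacetyl member and 12.2 kcal/mol for the acetyl member, a gap of 1.8 kcal/mol with the trifluoroacetyl member as the lower.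

Between B3LYP-D3(BJ)/def2-SVP and ωB97M-V/def2-TZVP the two barriers move by +7.7 kcal/mol (the trifluoroacetyl member) and +8.6 kcal/mol (the acetyl member); the acetyl member's barrier less the trifluoroacetyl member's makes a gap of +0.9 kcal/mol before the change and of +1.8 kcal/mol after, a move of 0.9 kcal/mol.

Across 189 counted pairs of 162 reactions in this class, barriers move by 7.7 kcal/mol in the median, gaps by 0.8 kcal/mol, each taken without its sign; in eight of ten pairs the gap moves by 1.4 kcal/mol at most; 117 of the pairs have a gap that is called at B3LYP-D3(BJ)/def2-SVP: at ωB97M-V/def2-TZVP the order is kept in 91 of these, turned round in none and too close to call in 26; this pair is one of those counted.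

As for a further pair of this class, the gap at ωB97M-V/def2-TZVP is usually found within 1.4 kcal/mol of the gap at B3LYP-D3(BJ)/def2-SVP; a barrier by itself moves by 7.7 kcal/mol in the median, at least twice as far as a gap (0.8 kcal/mol); these numbers leave aside how near either level comes to the truth.

Worked on this pair: a move of 0.9 kcal/mol, within the 1.4 kcal/mol that eight of ten keep; the order of the two is too close to call at B3LYP-D3(BJ)/def2-SVP and called at ωB97M-V/def2-TZVP, with the trifluoroacetyl member the lower.

How often such an estimate holds was counted on some computed cases of the class; for further cases it may hold less often.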